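`[H]/N=[C:5](/[NH:1]C(C)(N)O)[CH3:3]`

Four atoms make up the ring at the saddle point of this step, N1, H1, C3 and C5, and the reaction as drawn is `[H]/N=[C:5](/[NH:1]C(C)(N)O)[CH3:3]>>CC(N)(O)[N:1]=[C:5]=N.[CH4:3]`. A carbon-hydrogen bond forms, a carbon-carbon bond breaks, a hydrogen-nitrogen bond breaks and a carbon-nitrogen single bond becomes a double bond: this pattern the step shares with the other members of its class, steps that start from one molecule, all from two public data sets, all recomputed at one level. Membership goes by the changing bonds and by which of them share an atom, not by what else the molecule bears; the largest member has 9 non-hydrogen atoms.

The starting molecule, `[H]/N=[C:5](\[CH3:3])[NH:1]C(C)(N)O`, is a neutral amidine, and no atom in it bears a formal charge. The amidine carbon, C5, carries three groups: the methyl group with C3, a nitrogen that has one hydrogen and a double bond to C5, and N1, joined by a single bond. N1 carries H1 and a second carbon, and that carbon bears a methyl group, an amino group and a hydroxyl group. C3 sits on C5 and H1 sits on N1, and C5 and N1 are bonded to each other, which places the two atoms that are to meet on neighbouring centres. C3-C5 breaks, N1-H1 breaks and C3-H1 forms, all in the same step, and N1-C5 rises to a double bond. One molecule goes in and two come out. The first is methane, `[CH4:3]`, made of C3, its three hydrogens and H1. The second is the carbodiimide `CC(N)(O)[N:1]=[C:5]=N`, in which C5 now bears two double bonds, one to N1 and one to the other nitrogen, and N1 has lost its hydrogen.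

The two barriers are taken from the minimum at the reactant end of the path; one level serves throughout, B3LYP-D3(BJ)/def2-SVP, for geometries and harmonic frequencies too; free energies are for an ideal gas at 1 atm, 298.15 K; in this class one molecule passes through the saddle point. A free energy of activation holds more than the electronic barrier: the changes in zero-point energy and thermal enthalpy, and the entropy change times minus the temperature. A correction of -7.6 kcal/mol leads from this step's barrier of 99.2 kcal/mol in electronic energy to 91.6 kcal/mol in free energy. By itself the entropy term is -0.9 kcal/mol: on one molecule's way to the saddle point, translation and nearly all rotation stay as they were. 163 of this class's steps give a median correction of -5.2 kcal/mol; their middle four fifths span -7.4 kcal/mol to -3.5 kcal/mol; the step told here lies under that range. With only the electronic barrier of a further step in hand: take off 5.2 kcal/mol, keep 2.2 kcal/mol as margin; at least four of five counted steps lay inside. What the median correction gives here, 94.0 kcal/mol, misses the computed 91.6 kcal/mol by 2.4 kcal/mol: outside the margin.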